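Labelled atoms come up reaction by reaction, with the first reaction drawn as `[H]/[O+:12]=[C-:8]\C(C)(C=[CH2:6])NN>>CC1(NN)C=[CH:6][CH:8]1[OH:12]` and the second reaction drawn as `N/[C:3](=N\O)[CH2:5][C-:4]=[NH2+:9]>>N/[C:3](=N\O)[C:4]([NH2:9])=[CH2:5]`.

Start with the first reaction and its reactant. C8 is a carbon with two neighbours as drawn: it carries a formal minus charge, has a double bond to O12 and a single bond to an unlabelled carbon, and bears no hydrogen. O12 is the oxygen at the other end of that double bond, with a formal plus charge and one hydrogen of its own, a hydrogen that has no label. C6 is the terminal methylene carbon of a vinyl group, and H6 is one of the two hydrogens on C6. The unlabelled carbon next to C8 has four neighbours: C8, a methyl group, a hydrazinyl group and the vinyl group. Walking from C8 through that carbon and along the vinyl group brings me to C6 three bonds away. The molecule has no ring anywhere.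

Now the second reaction's reactant. C3 bears an amino group and a double bond to a nitrogen that carries a hydroxyl group, and its remaining single bond goes to C5. C5 is a methylene carbon with its two hydrogens. C4 is the next carbon along, with a formal minus charge, a double bond to N9 and no hydrogen. N9 carries the formal plus charge and two hydrogens. The named atoms make an unbranched run in the order C3, C5, C4, N9, and none of the four is a hydrogen. This molecule is an open chain too.

Reading the first reaction across the arrow, two bonds form and one breaks. C8-H6 forms and C6-H6 breaks, which carries H6 from C6 over to C8. C8-C6 forms as well, and that bond closes the ring. C8-O12 drops to a single bond, leaving O12 as the oxygen of a hydroxyl group on C8. C6 starts with two hydrogens and ends with one, and its double bond to the neighbouring vinyl carbon is still drawn in the product. The product is a four-membered carbon ring with one double bond in it. Going round that ring: the carbon with the methyl and hydrazinyl groups, the two carbons of the double bond with one hydrogen each, and the carbon with a hydroxyl group and a hydrogen. New at the end are the ring, the hydroxyl group and a hydrogen on the carbon that bears oxygen.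

In the second reaction one bond forms and one breaks. C3-C4 forms and C3-C5 breaks, which carries C3, with its amino group and its hydroxyl-bearing nitrogen, from C5 over to the neighbouring C4. C4-N9 drops to a single bond, leaving N9 as an amino group on C4. C4-C5 rises to a double bond, with C5 as its methylene end. C5 keeps both its hydrogens and N9 keeps both of its, and every other hydrogen in the molecule stays where it was as well. The product has three neighbours on C4, namely C3, N9 and C5, and it is still an open chain. New at the end are the carbon-carbon double bond and a second amino group.

Side by side, the two reactants share a motif: a carbon with a formal minus charge, double-bonded to an atom with a formal plus charge that bears hydrogen. In each, that charged carbon receives something that travels from elsewhere in the same molecule, and its bond to the charged neighbour drops to a single bond. They part in what travels and where it starts: a hydrogen from the end of the vinyl group in the first reaction, a carbon with its substituents from the adjacent methylene in the second reaction. They part again at the charged neighbour, oxygen in the first reaction and nitrogen in the second reaction. A ring closes in the first reaction, and the second reaction ends as it began, with no ring. Counting bonds to hydrogen off the first reactant gives ten: three on the methyl group, three on the vinyl group, three on the hydrazinyl group and one on O12. The second reactant gives seven: two on the amino group, one on the hydroxyl group, two on C5 and two on N9.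

In the first reaction a hydrogen is among the atoms whose bonds form or break, in the second reaction none is; both start from one molecule and end as one; the two are paired because their electronic barriers lie within 5.0 kcal/mol, their heavy atoms within three, they share no molecule and are not of one class.

Across the arrow in both drawings the formal charges disappear and every atom ends neutral.

All barriers here stand at ωB97M-V/def2-TZVP on geometries from B3LYP-D3(BJ)/def2-SVP in the gas phase; each barrier is counted from the minimum at the reactant end of the path. Zero-point and thermal terms come from a frequency calculation at B3LYP-D3(BJ)/def2-SVP, at 298.15 K.

Take the ring closure with its travelling hydrogen, then the shift of the carbon group.

From electronic energy to free energy, the first reaction's barrier in kcal/mol reads 36.9 (electronic energy), 34.4 (zero-point energy added), 34.2 (enthalpy), 34.6 (free energy, harmonic, 1 atm), 34.6 (free energy, low modes after Grimme, 1 M).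

From electronic energy to free energy, the second reaction's barrier in kcal/mol reads 37.8 (electronic energy), 36.2 (zero-point energy added), 36.0 (enthalpy), 37.0 (free energy, harmonic, 1 atm), 36.7 (free energy, low modes after Grimme, 1 M).

In each drawing, reactant and product hold the same atoms in a new arrangement.

A move of the standard state from 1 atm to 1 M changes neither free-energy barrier: one species goes in and one saddle point comes out in each reaction. Apart from the standard state, the last step moves the first reaction's barrier by 0.0 and the second's by -0.3 kcal/mol: the low modes' treatment after Grimme.

In electronic energy the two barriers lie within 1.0 kcal/mol of each other; in free energy (low modes after Grimme, 1 M) the second reaction's is the higher by 2.1 kcal/mol. Zero-point energy gives -0.9, the step to enthalpy 0.0, the step to free energy -0.6 and the last step +0.3 kcal/mol to the first reaction's barrier less the second's: in sum -1.2 kcal/mol, from -0.9 kcal/mol in electronic energy to -2.1 kcal/mol in free energy (low modes after Grimme, 1 M); a plus raises the first reaction's barrier against the second's. The largest of the four parts is that of zero-point energy; that step leads in 74 of every 100 pairs of this kind (a hydrogen at the changing bonds in one reaction alone; both from one molecule to one) drawn as this one is, computed alike, in which one step leads at all. Zero-point energy shifts the first reaction's barrier by -2.5 and the second reaction's by -1.6 kcal/mol; 0.9 kcal/mol lies between the two steps, and the lower one is the first reaction's.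

Back on the vinyl group, C6-H6 sits at the terminal methylene carbon, two bonds from the carbon that bears the methyl group.

The first reaction has ten modes above 2,500 cm-1 in the reactant and nine at the saddle point; the second has seven and seven; in both the first count equals the number of bonds to hydrogen atoms; C6-H6, the one bond to hydrogen that breaks in the first reaction, stands beside one such mode that is missing at its saddle point; the second reaction has no bond to hydrogen that breaks and keeps every such mode. Of the two zero-point steps the modes above 2,500 cm-1 give -4.3 in the first reaction and +0.7 kcal/mol in the second, 5.0 kcal/mol apart, the lower in the first reaction; all other modes together give +1.8 in the first and -2.3 kcal/mol in the second. As in 79 of 100 pairs of this kind, the reaction with a hydrogen among the atoms whose bonds form or break has the lower zero-point step; this share is counted over all pairs of the kind, and asks only which zero-point step is the lower. In the first reaction one stretch of a bond to hydrogen, a mode above 2,500 cm-1, is there in the reactant and not at the saddle point: that of the bond that breaks; its zero-point energy comes off the barrier; of the 5.0 kcal/mol that the modes above 2,500 cm-1 put between the two zero-point steps, all other modes together take back 4.1 kcal/mol.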